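The ring of atoms in which the bonds change is assembled from two molecules in the step `C=C[N:7]=[N+:5]=[N-:6].CN(C)[CH:2]=[CH2:4]>>C=C[N:7]1[N:5]=[N:6][CH2:4][C@@H:2]1N(C)C`. At the saddle point this ring holds five atoms: three nitrogens from the azide, N7, N5 and N6, and two carbons from the enamine, C2 and C4. Each partner brings a short chain of atoms to it. In the azide the chain runs from N7, which carries the vinyl group, through N5, the middle nitrogen with a formal positive charge, to N6, the terminal nitrogen with a formal negative charge. In the enamine the chain is the carbon-carbon double bond: C2 carries the dimethylamino group and one hydrogen, and C4 is the methylene end. Which ends meet can be read from the drawn product, where N7 is bonded to C2 and N6 is bonded to C4. Two new bonds therefore close the ring in the same step. N7-C2 forms and N6-C4 forms, while N7-N5 drops to a single bond and C2-C4 drops to a single bond. N5-N6 is drawn as a double bond on both sides of the arrow. The formal charges on N5 and N6 are gone in the product, which is drawn neutral at every atom. That product is a five-membered ring with three nitrogens in a row and two carbons. C4 is now a ring methylene between N6 and C2, and C2 is a stereocentre, drawn with one configuration. The vinyl group on N7 and the dimethylamino group on C2 stay as substituents on the new ring, and no hydrogen moves. How high is the barrier to this cycloaddition?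

No structure was relaxed in a solvent: each number there rests on single points at the gas-phase geometries and is set against the gas phase; energies are electronic, at B3LYP-D3(BJ)/def2-SVP, the barrier counted from the complex of the two partners; 0.5 kcal/mol or less counts as about the same. The calculation gives this cycloaddition a barrier of 12.8 kcal/mol in the gas phase. In acetonitrile the conductor-like model lowers the barrier by 1.8 kcal/mol and SMD lowers it by 2.8 kcal/mol. In toluene the conductor-like model lowers the barrier by 0.9 kcal/mol and SMD lowers it by 1.8 kcal/mol. Acetonitrile leaves the barrier 0.9 kcal/mol below where toluene leaves it, both in the conductor-like model. The charges are IAO charges. The labelled atoms are N7, N5 and N6 of the azide and C2 and C4 of the enamine; N7-C2 and N6-C4 form, and N7-N5 and C2-C4 drop to a single bond. The labelled atoms bear 0.28 e less charge, whatever its sign, at the transition state than at the reactant end of the path. In every 100 steps computed alike whose labelled atoms bear over 0.10 e less charge, signs aside, at the transition state, acetonitrile in the conductor-like model lowers the barrier in 31, raises it in 33 and leaves it about the same in 36: this step belongs to the 31 with the lower barrier; in SMD acetonitrile lowers this step's barrier.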